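`COC(=O)C[C@@:5]1(C(F)(F)F)[CH2:9][C:7](=O)[O:4]1`

The trifluoromethyl group and a methylene arm ending in a methyl ester sit on C5, the quaternary ring carbon of the reaction `COC(=O)C[C@@:5]1(C(F)(F)F)[CH2:9][C:7](=O)[O:4]1>>COC(=O)C[C:5](C(F)(F)F)=[O:4].O=[C:7]=[CH2:9]`. As drawn, from left to right, this step is a [2+2] cycloreversion of a beta-lactone to a ketene and a carbonyl compound. The reactant `COC(=O)C[C@@:5]1(C(F)(F)F)[CH2:9][C:7](=O)[O:4]1` has a four-membered ring of C5, C9, C7 and O4. C5 bears four different neighbours, namely O4, C9, the trifluoromethyl group and the ester arm, and the drawing gives this stereocentre a defined configuration. C9 is a ring methylene with two hydrogens, and it stands between C5 and C7. C7 is the carbonyl carbon of the ring: it carries an exocyclic oxygen, drawn with a double bond, and its two ring bonds run to C9 and O4. O4 is the ring oxygen, bonded to C5 and C7. The ester carbonyl stands one methylene away from C5, and its atoms bear no labels. The trifluoromethyl group likewise bears none, and it stays on C5 in the product.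

Two ring bonds break, C9-C5 and O4-C7, and they lie on opposite sides of the ring. The two remaining ring bonds stay in place, and each rises to a double bond. One molecule thereby gives two. C5-O4 is the new carbon-oxygen double bond of the ketone `COC(=O)C[C:5](=[O:4])C(F)(F)F`, whose carbonyl carbon C5 now bears the trifluoromethyl group and the ester arm and is a stereocentre no longer. C9-C7 is the new carbon-carbon double bond of the ketene `[CH2:9]=[C:7]=O`, in which C7 keeps its exocyclic oxygen and C9 is a terminal methylene.

Both barriers count from the reactant at its lowest located minimum, at B3LYP-D3(BJ)/def2-SVP, with geometries and harmonic frequencies of that level, as an ideal gas at 298.15 K and 1 atm; in this class one molecule passes through the saddle point. A Gibbs free energy of activation adds to the electronic barrier the changes in zero-point energy, thermal enthalpy and, times minus the temperature, entropy. In electronic energy 55.3 kcal/mol, in free energy 51.9 kcal/mol: this reaction's correction comes to -3.4 kcal/mol. The entropy term alone comes to -0.7 kcal/mol: a single molecule keeps its translation and nearly all its rotation on the way to the saddle point. 166 reactions of the class are counted: their median correction is -3.4 kcal/mol, and four of five run from -4.2 kcal/mol to -2.7 kcal/mol; here it lies inside that range. Among these reactions a correction of -3.4 kcal/mol brought the electronic barrier to the one in free energy, within a margin of 0.8 kcal/mol, in at least four cases in five. 55.3 kcal/mol less 3.4 kcal/mol leaves 51.9 kcal/mol; computed: 51.9 kcal/mol; the gap, 0.0 kcal/mol, lies inside the margin.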